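Two bonds have to be made in `O=c1o[cH:2][cH:7][cH:1][cH:4]1.C[C:6](C=O)=[CH2:3]>>C[C@@:6]1(C=O)[C@H:2]2OC(=O)[C@H:4]([CH:1]=[CH:7]2)[CH2:3]1`: C4-C3 and C2-C6, and none has to be broken. As drawn, from left to right, this step is a Diels-Alder reaction of a 2-pyrone with an alkene. The pyrone `O=c1o[cH:2][cH:7][cH:1][cH:4]1` is a six-membered ring that holds one oxygen atom and one carbonyl carbon. Its four other ring atoms form the chain C2, C7, C1, C4, each with one hydrogen: C2 is bonded to the ring oxygen and C4 to the carbonyl carbon. The alkene `C[C:6](C=O)=[CH2:3]` has a methylene end at C3, and its other end, C6, bears a methyl group and an aldehyde group. C3 bonds to C4, and C6 bonds to C2. C3-C6 drops to a single bond, as do C7-C2 and C4-C1, and C1-C7 rises to a double bond. The product `C[C@:6]1(C=O)[CH2:3][C@H:4]2[CH:1]=[CH:7][C@@H:2]1OC2=O` is a bicycle with a new all-carbon ring of six atoms, bridged across C2 and C4 by the ring ester link. C6 is now a quaternary carbon, and C3 is a ring methylene.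

Electronic energies in the gas phase, barriers from the separated molecules; both levels on geometries from B3LYP-D3(BJ)/def2-SVP. At B3LYP/def2-SVP this step's barrier is 25.1 kcal/mol, at B3LYP-D3(BJ)/def2-SVP 14.3 kcal/mol: a move by -10.8 kcal/mol. Of its class 180 steps are computed alike: for them that move has a median of -12.4 kcal/mol, and eight of ten lie between -13.5 kcal/mol and -11.0 kcal/mol: this step lies over the upper end of that span. For a next step of this class computed alike: add the class's median to the barrier at B3LYP/def2-SVP and allow for 1.4 kcal/mol: in eight of ten or more of these steps the sum lay that near the barrier at B3LYP-D3(BJ)/def2-SVP. Left as it stands, this step's 25.1 kcal/mol at B3LYP/def2-SVP lies 10.8 kcal/mol from its barrier at B3LYP-D3(BJ)/def2-SVP; once the median is added the distance is 1.6 kcal/mol (the sum: 12.7 kcal/mol): outside the allowance. This step does not belong to the 180 steps counted.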